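`C[C:4]#[N+:5][O-:6].CN(C)/[CH:3]=[CH:8]/C=O`

Look at the ring in which everything happens: at the saddle point the reacting atoms C4, N5, O6, C3 and C8 form a ring of five atoms, and the aldehyde's carbonyl group there is s-trans to the reacting C8-C3 double bond. You can trace that ring from the drawings. One reactant is `C[C:4]#[N+:5][O-:6]`, where C4, N5 and O6 stand in a row, N5 carrying the positive formal charge and O6 the negative one. The other is `CN(C)/[CH:3]=[CH:8]/C=O`, where C3 bears the dimethylamino group and C8 bears the aldehyde group. Which ends meet? C4-C8 forms and O6-C3 forms, and you arrive at `CN(C)[C@@H:3]1[O:6][N:5]=[C:4](C)[C@H:8]1C=O`. Within the old skeleton, C4-N5 drops to a double bond and C8-C3 drops to a single bond. That is the whole step.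

Now for the questions that the drawings leave open. How high is the saddle point above the two reactants? And how does that number depend on the level you ask? Before any energy you need the convention: the level is B3LYP-D3(BJ)/def2-SVP in the gas phase and the energies are given in electronic energy, unless something else is named; a barrier is counted from the separated molecules. The other levels are single points on those same optimised structures.

Take the barriers one level after another. For the geometry's own level, the computation gives a barrier in electronic energy above the separated molecules at B3LYP-D3(BJ)/def2-SVP in the gas phase that comes to 5.7 kcal/mol. Next you meet a barrier in electronic energy above the separated molecules at M06-2X/def2-TZVP//B3LYP-D3(BJ)/def2-SVP in the gas phase that comes to 11.7 kcal/mol. Then there is a barrier in electronic energy above the separated molecules at PBE0-D3(BJ)/def2-TZVP//B3LYP-D3(BJ)/def2-SVP in the gas phase that comes to 7.4 kcal/mol. The fourth entry is a barrier in electronic energy above the separated molecules at ωB97X-D/def2-SVP//B3LYP-D3(BJ)/def2-SVP in the gas phase that comes to 9.6 kcal/mol.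

What about the energy of the step as a whole? In the same order, the calculation finds a reaction energy in electronic energy between the separate, relaxed molecules of the two sides at B3LYP-D3(BJ)/def2-SVP in the gas phase that comes to -29.5 kcal/mol. Beside it stands a reaction energy in electronic energy between the separate, relaxed molecules of the two sides at M06-2X/def2-TZVP//B3LYP-D3(BJ)/def2-SVP in the gas phase that comes to -34.1 kcal/mol. The third value is a reaction energy in electronic energy between the separate, relaxed molecules of the two sides at PBE0-D3(BJ)/def2-TZVP//B3LYP-D3(BJ)/def2-SVP in the gas phase that comes to -33.8 kcal/mol. The list closes with a reaction energy in electronic energy between the separate, relaxed molecules of the two sides at ωB97X-D/def2-SVP//B3LYP-D3(BJ)/def2-SVP in the gas phase that comes to -36.3 kcal/mol.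

Finally, how does each barrier stand against the one you started from? Set against B3LYP-D3(BJ)/def2-SVP, M06-2X/def2-TZVP//B3LYP-D3(BJ)/def2-SVP raises the barrier, counted from the separated molecules, by 6.0 kcal/mol, both in electronic energy in the gas phase. Set against B3LYP-D3(BJ)/def2-SVP, PBE0-D3(BJ)/def2-TZVP//B3LYP-D3(BJ)/def2-SVP raises the barrier, counted from the separated molecules, by 1.7 kcal/mol, both in electronic energy in the gas phase. Set against B3LYP-D3(BJ)/def2-SVP, ωB97X-D/def2-SVP//B3LYP-D3(BJ)/def2-SVP raises the barrier, counted from the separated molecules, by 3.9 kcal/mol, both in electronic energy in the gas phase.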